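`O=[C:9]1[O:3][C@@H:4]2[CH:6]=[CH:7][C@@:8]1(C(F)(F)F)[C:11](CO)=[CH:10]2`

The reacting atoms of this bicyclic lactone can be read from the drawing. C8 is quaternary: it bears the trifluoromethyl group and is bonded to C7, to C11 and to the carbonyl carbon C9. Next to it, C11 carries the hydroxymethyl group and is double-bonded to C10. At the other bridgehead, C4 carries one hydrogen and is bonded to the lactone oxygen O3, to C6 and to C10. C6 and C7 are joined by the other ring double bond.

The step as drawn runs `O=[C:9]1[O:3][C@@H:4]2[CH:6]=[CH:7][C@@:8]1(C(F)(F)F)[C:11](CO)=[CH:10]2>>O=[C:9]=[O:3].OC[c:11]1[c:8](C(F)(F)F)[cH:7][cH:6][cH:4][cH:10]1`. The step drawn here, read from left to right, is a retro-Diels-Alder loss of carbon dioxide from the bicyclic adduct of a 2-pyrone and an alkyne. As drawn, C8-C9 and C4-O3 break, so O3 and C9 leave as carbon dioxide and the six ring carbons remain in a benzene ring, with the hydroxymethyl group on C11 and the trifluoromethyl group on C8.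

The forecaster reasoned that the step should be strongly exothermic, because it yields carbon dioxide and a benzene ring. It concluded that the transition state should be early. The forecaster expected C8-C9 to change ahead of C4-O3, since electron density developing at C8 should spread over the neighbouring alkene carbons and gain from the trifluoromethyl group. It pictured one stage with a single transition state and no intermediate. The forecaster reasoned that the benzene ring in prospect and the trifluoromethyl group would ease the barrier, and it guessed a value for that barrier.

Unless something else is named, an energy here is an electronic energy at B3LYP-D3(BJ)/def2-SVP in the gas phase, and a barrier is counted from the minimum at the reactant end of the path. In what follows, by bond order is meant the Wiberg bond order in the IAO basis. Attention belongs on C8-C9 and C4-O3: at 27% of the stretch of the path in which the bonds change the electronic energy at B3LYP-D3(BJ)/def2-SVP in the gas phase is 12.9 kcal/mol above the minimum at the reactant end of the path, with C8-C9 at 1.73 Å (bond order 0.70), C4-O3 at 1.84 Å (0.56). Where does the transition state lie? The transition state lies at 35% of the stretch of the path in which the bonds change. The blind forecast that the transition state would be early holds: judged by how far the bond changes have come, the transition state is early.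

The height of that saddle point comes out as a barrier of 18.7 kcal/mol in electronic energy above the minimum at the reactant end of the path at ωB97M-V/def2-TZVP//B3LYP-D3(BJ)/def2-SVP in the gas phase. Beside it stands a barrier of 13.8 kcal/mol in electronic energy above the minimum at the reactant end of the path at B3LYP-D3(BJ)/def2-SVP in the gas phase. The blind forecast of 27.0 kcal/mol for the barrier in electronic energy above the minimum at the reactant end of the path at B3LYP-D3(BJ)/def2-SVP in the gas phase lies 13.2 kcal/mol over the calculated value.

Which of C8-C9 and C4-O3 changes before the other? The blind forecast that C8-C9 would change before C4-O3 along the path has the numbers leaning against it: they put C4-O3 ahead, though not by enough on every measure for a firm call. Each bond has its own mark on the stretch: C4-O3 reaches half of its change at 35% of the stretch of the path in which the bonds change, and C8-C9 reaches half of its change at 49% of that stretch. How many stages does the path have? The blind forecast that the path would run in one stage holds: the path has a single stage.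

Then C8-C9 and C4-O3 can be read once more: at 96% of the stretch of the path in which the bonds change the electronic energy at B3LYP-D3(BJ)/def2-SVP in the gas phase is 23.6 kcal/mol below the minimum at the reactant end of the path, with C8-C9 at 2.37 Å (bond order 0.08), C4-O3 at 2.36 Å (0.02). The point at 96% of that stretch is not the path's end: its energy stands 31.1 kcal/mol above the minimum at the product end of the path. The calculation gives a reaction energy in electronic energy between the minima at the two ends of the path at B3LYP-D3(BJ)/def2-SVP in the gas phase that comes to -54.7 kcal/mol.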